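`C=C/C=C/[c:7]1o[cH:3][cH:6][cH:5]1.O=C1C=CC(=O)[CH:1]=[C:9]1Br`

Look at the ring of six atoms in which the bonds change, C7, C5, C6, C3, C9 and C1, as you read the step `C=C/C=C/[c:7]1o[cH:3][cH:6][cH:5]1.O=C1C=CC(=O)[CH:1]=[C:9]1Br>>C=C/C=C/[C@:7]12O[C@H:3]([CH:6]=[CH:5]1)[C@@:9]1(Br)C(=O)C=CC(=O)[C@@H:1]21`. The step drawn here, read from left to right, is a Diels-Alder reaction. Partner A is `C=C/C=C/[c:7]1[cH:5][cH:6][cH:3]o1`, which bears C3, C5, C6 and C7, and partner B is `O=C1C=CC(=O)[C:9](Br)=[CH:1]1`, which bears C1 and C9. On the drawing you can see that C7 bears the open chain of four carbons and C9 bears the bromine, while C3 and C1 each carry a hydrogen. Two bonds must form, C7-C1 and C3-C9. In the same step C5-C6 rises to a double bond, and C7-C5, C6-C3 and C1-C9 each drop to a single bond. Ask yourself: do the two new bonds form at one pace? And which partner gives electrons?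

Take the transition state, which is exo. There you find C7-C1 at 2.52 Å and C3-C9 at 1.80 Å at the transition state. Charges are IAO charges and bond orders are Wiberg bond orders in the IAO basis, at B3LYP-D3(BJ)/def2-SVP. How far has each bond come? The optimised structure has C7-C1 with a bond order of 0.22 at the transition state and C3-C9 with a bond order of 0.65. Put as progress, C7-C1 has made 25% of its change in bond order, and C3-C9 has made 69% of its change in bond order. What about the sequence? Along the path C3-C9 changes before C7-C1. Does the path pause anywhere? The path has a single stage. And where between reactant and product does this point lie? On average the two forming bonds stand at 47% of their change in bond order at the transition state, and this is a central transition state.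

Now the electrons: which way do they go? Partner A has given up 0.32 e of charge at the transition state, and partner B has taken up 0.32 e of charge at the transition state. You can set the frontier orbitals beside that: the gap from the HOMO of partner A to the LUMO of partner B at B3LYP-D3(BJ)/def2-SVP, 1.6 eV, is smaller than the gap from the HOMO of partner B to the LUMO of partner A at B3LYP-D3(BJ)/def2-SVP, 6.2 eV.

How high is the climb? What follows is electronic energy at ωB97X-D/def2-SVP on geometries from B3LYP-D3(BJ)/def2-SVP in the gas phase, with each barrier counted from the separated molecules, wherever nothing else is named. For this step the calculation gives a barrier of 16.2 kcal/mol above the separated molecules, in electronic energy at ωB97X-D/def2-SVP//B3LYP-D3(BJ)/def2-SVP in the gas phase. What does it cost to bend each partner into shape, and what comes back once they interact? The 22.4 kcal/mol of electronic energy to distort partner A, the 22.3 kcal/mol of electronic energy to distort partner B and the electronic interaction energy of -31.6 kcal/mol between them add up to the barrier of 13.1 kcal/mol in electronic energy above the separated molecules at B3LYP-D3(BJ)/def2-SVP in the gas phase. And where does the step end? It ends at a reaction energy of -7.5 kcal/mol between the separate, relaxed molecules of the two sides, in electronic energy at ωB97X-D/def2-SVP//B3LYP-D3(BJ)/def2-SVP in the gas phase.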